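Read the groups off the drawing, `C[CH:9]1C([C:1](O)=[O:3])[CH:7]1[NH2:2]>>[H]/[N:2]=[CH:7]/C1[C:1](O)([OH:3])[CH:9]1C`: you have a cyclopropane ring in which C7 carries the amino group, with N2 and its hydrogen H2, C9 carries a methyl group, and the third ring carbon carries the carboxylic acid group, whose carbon C1 holds a hydroxyl group and the double-bonded O3. Sorted by what happens to the bonds, this step stands with steps that start from one molecule, from a public data set, recomputed alike, in which likewise a carbon-carbon bond forms, a hydrogen-oxygen bond forms, a carbon-carbon bond breaks, a hydrogen-nitrogen bond breaks, a carbon-nitrogen single bond becomes a double bond and a carbon-oxygen double bond becomes a single bond. The sorting looks at the changing bonds and at which of them share an atom, at nothing beyond in the molecule; the members hold up to 10 non-hydrogen atoms. Where do you begin with the atoms themselves? Begin at the ring. C7-C9 breaks, and the reactant's ring opens between the carbon with the amino group and the carbon with the methyl group. Where does C9 end up? C9-C1 forms, which joins it to the acid carbon. What about the hydrogen? N2-H2 breaks and O3-H2 forms, which hands H2 from the nitrogen to the carbonyl oxygen. C1-O3 drops to a single bond, and C7-N2 rises to a double bond. At the saddle point, C1, O3, H2, N2, C7 and C9 form a ring of six atoms. What is new in the product, `[H]/[N:2]=[CH:7]/C1[CH:9](C)[C:1]1(O)[OH:3]`? You find a three-membered ring of C1, C9 and the carbon that held the acid group; C1 now bears two hydroxyl groups, and that unlabelled carbon bears an imine group made of C7 and N2. Gas phase, electronic energies, barriers from the minimum at the reactant end of the path; the geometries come from B3LYP-D3(BJ)/def2-SVP. From M06-2X/def2-TZVP to ωB97M-V/def2-TZVP this step's barrier goes from 61.3 kcal/mol to 61.0 kcal/mol: by -0.3 kcal/mol. In its class, 60 steps computed alike, the same change comes to +0.2 kcal/mol in the median and to between -0.9 kcal/mol and +2.9 kcal/mol in eight of ten: this step lies inside that span. The class's median move is small, +0.2 kcal/mol, so it is the allowance that counts; what carries over to a next step computed alike is the barrier at M06-2X/def2-TZVP plus the class's median, with an allowance of 2.7 kcal/mol, as an estimate of the barrier at ωB97M-V/def2-TZVP: it held in eight of ten or more of these steps. Taken as it is, this step's barrier at M06-2X/def2-TZVP misses the one at ωB97M-V/def2-TZVP by 0.3 kcal/mol; with the median added it reads 61.5 kcal/mol and misses by 0.5 kcal/mol: within the allowance; on this step the median added makes the miss larger, not smaller. The 60 steps counted include this step.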